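Start with what sits at the reacting atoms, as drawn: `[CH:2]#[N+:4][S-:9].C/[CH:8]=[N:5]/C>>C[C@@H:8]1[S:9][N:4]=[CH:2][N:5]1C`. As drawn, from left to right, this step is a 1,3-dipolar cycloaddition of a nitrile sulfide to an imine. What do you find on each molecule? In the nitrile sulfide, C2 carries a hydrogen and a triple bond to N4, and N4 carries the sulfur S9; the drawing puts a positive charge on N4 and a negative charge on S9. In the imine, C8 carries a methyl group and a hydrogen, N5 carries a methyl group, and a double bond joins C8 to N5. And on the product side? You have a five-membered ring of two carbons, two nitrogens and one sulfur, with no formal charges. Which bonds are new? C2-N5 forms, and S9-C8 forms. Which are gone? One bond of C2-N4, drawn triple on the left and double on the right, and one bond of N5-C8, which drops to a single bond. C8 appears as a stereocentre, with its configuration drawn in the product. The two levels differ in how the energy is computed, not in the structures: the geometries are those of B3LYP-D3(BJ)/def2-SVP; by reaction energy is meant the difference between the separate, relaxed molecules of the two sides; electronic energies in the gas phase are used throughout. For this step the calculation gives a reaction energy of -44.4 kcal/mol at B3LYP-D3(BJ)/def2-SVP and of -49.0 kcal/mol at ωB97M-V/def2-TZVP, a shift of -4.6 kcal/mol. In this class, with 69 steps counted, the median shift is -5.4 kcal/mol, with eight of ten between -6.8 kcal/mol and -4.4 kcal/mol; this step, one of those counted, lies inside that span. With a further step of this class in hand, take 5.4 kcal/mol off the value at B3LYP-D3(BJ)/def2-SVP, and the result estimates that step's reaction energy at ωB97M-V/def2-TZVP, give or take 1.4 kcal/mol (how far that span reaches from its median); such a margin covers the move from one level to the other and says nothing of the error left at the second. Worked on this step, -44.4 kcal/mol less 5.4 kcal/mol makes -49.8 kcal/mol; the calculation at ωB97M-V/def2-TZVP has -49.0 kcal/mol; the two values lie 0.8 kcal/mol apart, inside the margin.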